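Start with the groups that sit on and next to the reacting atoms in this drawing: `O=C/[O+:8]=[C-:6]\[CH2:7][CH:4]=O>>O=C[O:8][C:6]([CH:4]=O)=[CH2:7]`. The class of this step gathers steps that start from one molecule, drawn from a public data set and recomputed at one level, in each of which, as here, a carbon-carbon bond forms, a carbon-carbon bond breaks, a carbon-carbon single bond becomes a double bond and a carbon-oxygen double bond becomes a single bond. The class takes in which changing bonds share an atom and leaves out all else in a structure; in size the members go up to 10 non-hydrogen atoms.

What sits at C6 in the reactant? This carbon carries a formal negative charge and bears no hydrogen. It has two neighbours: the methylene carbon C7 and the oxygen O8, which carries a formal positive charge. O8 bears a formyl group of its own. And what lies next to C6 on the other side? C7 has two hydrogens and is bonded to C4, the carbon of a second formyl group, with its hydrogen and its doubly bonded oxygen.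

Which bonds change? C4-C7 breaks and C6-C4 forms in the same step, and the formyl group of C4 ends up on its new carbon. C6-O8 drops to a single bond, and C6-C7 rises to a double bond. At the saddle point C4, C6 and C7 form a three-membered ring, and O8 lies outside it.

What is new in the product? No formal charge remains, C6 bears the formyl carbon C4 beside the formyloxy oxygen O8, and C7 is now a terminal methylene group.

One level throughout, B3LYP-D3(BJ)/def2-SVP, gas phase, geometries and harmonic frequencies included; in this class one molecule passes through the saddle point; each barrier is taken from the minimum at the reactant end of the path. The energy that vibrations keep at absolute zero, the zero-point energy, differs between starting point and saddle point: that difference is added to the electronic barrier. The electronic barrier of this step, 11.6 kcal/mol, becomes 11.2 kcal/mol with zero-point energy: the correction amounts to -0.4 kcal/mol. Four in five of 46 counted steps of the class show a correction from -1.9 kcal/mol to -0.7 kcal/mol, median -1.1 kcal/mol; this step's correction lies over that range. With 1.1 kcal/mol taken off, the electronic barrier met the barrier with zero-point energy within 0.8 kcal/mol in at least four of five counted steps; the same serves for a further step of the class. For this step the median correction gives 10.5 kcal/mol, the computed barrier 11.2 kcal/mol: a gap of 0.7 kcal/mol, inside the margin; the margin is the longer of that range's two sides from the median, so a step beyond the end nearer the median can still lie inside it.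

How often such an estimate holds was counted on some computed cases of the class; for further cases it may hold less often.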